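Question: what is the barrier for the addition of `[O:2]=[C:7]1CCC1` to `[O:8]=[C:10]=[CH:3][C:6](=[O:5])Br`, and from which starting point and at which level is it quoted?

Two bonds have to be made: O5-C7 forms and C10-O2 forms. No bond breaks outright. In the labelled reaction `Br[C:6]([CH:3]=[C:10]=[O:8])=[O:5].C1C[C:7](=[O:2])C1>>Br[C:6]1=[CH:3][C:10](=[O:8])[O:2][C:7]2(CCC2)[O:5]1` the remaining changes are shifts of double bonds. C6-C3 rises to a double bond. O5-C6, C3-C10 and C7-O2 each drop to a single bond. The atoms O5, C6, C3, C10, O2 and C7 end up joined in the new ring of the product `[O:8]=[C:10]1[CH:3]=[C:6](Br)[O:5][C:7]2(CCC2)[O:2]1`, and C7 belongs to the four-membered carbon ring as well, so the product is a spiro compound.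

One saddle point connects the two sides. How high does it lie, and counted from where? An energy needs a convention, and here barriers are counted from the separated molecules; unless something else is named they are given in electronic energy, in the gas phase, at ωB97M-V/def2-TZVP//B3LYP-D3(BJ)/def2-SVP. For the climb to the saddle point the calculation gives a barrier of 2.9 kcal/mol in electronic energy above the separated molecules at ωB97M-V/def2-TZVP//B3LYP-D3(BJ)/def2-SVP in the gas phase.

Two partners offer a second starting point for the count. What does the same saddle point cost from there? Computed on that footing, the step has a barrier of 9.4 kcal/mol in electronic energy above the complex of the two partners at ωB97M-V/def2-TZVP//B3LYP-D3(BJ)/def2-SVP in the gas phase.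

What do other levels make of the same geometries? Set side by side, on the geometries optimised at B3LYP-D3(BJ)/def2-SVP, the saddle point's and those of the minima on both sides, the barrier in electronic energy above the separated molecules in the gas phase comes to -0.8 kcal/mol at B3LYP-D3(BJ)/def2-SVP, -1.2 kcal/mol at B3LYP-D3(BJ)/6-31G(d), 4.0 kcal/mol at B3LYP-D3(BJ)/def2-TZVP, 0.9 kcal/mol at PBE0-D3(BJ)/def2-TZVP and 2.9 kcal/mol at ωB97M-V/def2-TZVP. The shifts are taken against the level of the geometries. For the other double-zeta basis, in electronic energy in the gas phase, the change from B3LYP-D3(BJ)/def2-SVP to B3LYP-D3(BJ)/6-31G(d)//B3LYP-D3(BJ)/def2-SVP moves the barrier, counted from the separated molecules, by 0.4 kcal/mol, which counts as about the same. With the same functional in the triple-zeta basis, in electronic energy in the gas phase, the change from B3LYP-D3(BJ)/def2-SVP to B3LYP-D3(BJ)/def2-TZVP//B3LYP-D3(BJ)/def2-SVP raises the barrier, counted from the separated molecules, by 4.8 kcal/mol. For the other hybrid functional, in electronic energy in the gas phase, the change from B3LYP-D3(BJ)/def2-SVP to PBE0-D3(BJ)/def2-TZVP//B3LYP-D3(BJ)/def2-SVP raises the barrier, counted from the separated molecules, by 1.7 kcal/mol.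

How far apart do the two starting points lie at the level of the geometries themselves? There, counted from the complex of the two partners the barrier in electronic energy at B3LYP-D3(BJ)/def2-SVP in the gas phase is 8.0 kcal/mol higher than counted from the separated molecules. One caution: in a basis of this size each partner borrows the other's basis functions once the two are close, which lowers the complex and the transition state by a few kcal/mol against the separated molecules (basis-set superposition).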